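The forecaster saw the structures, the bonds that change, the level and the medium. It saw no number of the calculation. I start from the same place and read the drawing myself.

Here is the step as drawn: `CC[C:5](=O)[N:8](C)/[CH:4]=[N:9]/C(C)C>>CC[C:5](=O)[N:9](C(C)C)/[CH:4]=[N:8]/C`.

The step drawn here, read from left to right, is a 1,3-shift of an acyl group between the two nitrogens of an amidine.

I read the left side. C5 is the carbonyl carbon of a propanoyl group, and it sits on N8. N8 also carries a methyl group and C4. C4 carries one hydrogen and is double-bonded to N9. N9 carries an isopropyl group. Now the right side. C5 sits on N9, and N9 keeps its isopropyl group. N8 keeps its methyl group and is double-bonded to C4. So C5-N9 forms and C5-N8 breaks. N8-C4 rises to a double bond and C4-N9 drops to a single bond. That much is settled by the drawing.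

Now I follow the forecast. The forecaster pictured C5 shared between both nitrogens at the transition state. The forecaster reasoned that the lone pair on N9 would attack C5. It reasoned that charge on the departing N8 would spread over the same three atoms. The forecaster argued that poor orbital overlap in so tight an arrangement would raise the barrier. The forecaster thought that tetrahedral character at C5 would give some of that cost back. The forecaster reasoned that the two nitrogens would behave nearly alike, with methyl on N8 and isopropyl on N9 as their one difference. It expected the two partial bonds to C5 to be nearly equal. It expected C5-N8 to be marginally the longer of them. It expected a central transition state.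

I turn to the climb. I fix the terms of the energies here: here the level is ωB97M-V/def2-TZVP//B3LYP-D3(BJ)/def2-SVP in the gas phase, energies are told in electronic energy and a barrier is measured from the reactant at its lowest located minimum, save where something else is named.

One set of structures, the saddle point and the minima on both sides as optimised at B3LYP-D3(BJ)/def2-SVP, gives a barrier in electronic energy above the reactant at its lowest located minimum in the gas phase of 40.3 kcal/mol at B3LYP-D3(BJ)/def2-SVP, 40.7 kcal/mol at B3LYP-D3(BJ)/6-31G(d), 40.6 kcal/mol at B3LYP-D3(BJ)/def2-TZVP, 42.1 kcal/mol at M06-2X/6-311+G(d,p) and 41.1 kcal/mol at ωB97M-V/def2-TZVP.

The blind forecast of 29.0 kcal/mol for the barrier in electronic energy above the reactant at its lowest located minimum at ωB97M-V/def2-TZVP//B3LYP-D3(BJ)/def2-SVP in the gas phase was 12.1 kcal/mol too low.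

I commit to that barrier and go to the far end of the path. There the calculation has a reaction energy that comes to 4.2 kcal/mol in electronic energy between the reactant and the product, each at its lowest located minimum at ωB97M-V/def2-TZVP//B3LYP-D3(BJ)/def2-SVP in the gas phase.

That closes the energies. Now the geometry. I take C5-N8, the bond that breaks. The computed path has C5-N8 measuring 1.41 Å at the reactant end of the path and then C5-N8 measuring 1.78 Å at the transition state.

On this distance, the forecast of 1.93 Å for C5-N8 was 0.15 Å too long, which counts as a hit.

I turn to the new bond, C5-N9. The optimised structures have C5-N9 measuring 1.41 Å at the product end of the path and C5-N9 measuring 1.70 Å at the transition state.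

The forecast of 1.91 Å for C5-N9 was 0.21 Å too long.

Lengths alone leave me short of a full view, so I want electrons too. The bond orders are of Wiberg's kind, in the IAO basis and the charges are IAO charges, at B3LYP-D3(BJ)/def2-SVP.

I set each atom beside itself. The acyl carbon comes with C5 with a charge of 0.42 e at the reactant end of the path and C5 with a charge of 0.44 e at the transition state. The methyl-bearing nitrogen comes with N8 with a charge of -0.16 e at the reactant end of the path and N8 with a charge of -0.26 e at the transition state. The isopropyl-bearing nitrogen comes with N9 with a charge of -0.33 e at the reactant end of the path and N9 with a charge of -0.22 e at the transition state.

Now the four bonds at the saddle point. The two bonds to the acyl carbon show a bond order of 0.61 for C5-N9 and a bond order of 0.53 for C5-N8. The two bonds to the central carbon show a bond order of 1.45 for N8-C4 and a bond order of 1.46 for C4-N9.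

How far has each bond to the acyl carbon come? On the forming side, C5-N9 stands at 54% of its change in bond order. On the breaking side, C5-N8 stands at 52% of its change in bond order. On average the two forming and breaking bonds stand at 53% of their change in bond order.

As for the position of the saddle point, the blind forecast that the transition state would be central holds: the saddle point is central.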